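In `c1ccc(/[CH:9]=[CH:8]/[CH:1]=[CH:7]/COC[CH:6]=[CH2:3])nc1>>c1ccc([C@@H:9]2[CH2:3][C@H:6]3COC[C@@H:7]3[CH:1]=[CH:8]2)nc1` the bonds that have to be made are C7-C6 and C9-C3, and no link between two atoms has to be broken outright. The step drawn here, read from left to right, is an intramolecular Diels-Alder reaction.

The reactant is one open chain with a pyridine ring at one end and a terminal alkene at the other. The pyridine ring is attached to C9 through the ring carbon next to its nitrogen. The carbon sequence C9, C8, C1, C7 is the diene, with double bonds drawn between C9 and C8 and between C1 and C7, and a single bond drawn between C8 and C1. Each of these two double bonds is drawn with its chain substituents on opposite sides. C8 and C1 each bear one hydrogen. C7 carries a methylene group, which is joined to an ether oxygen, and a second methylene group links that oxygen to C6. C6 is doubly bonded to C3, the methylene end of the chain, and this pair of atoms is the dienophile. The diene and the dienophile therefore belong to the same molecule, joined through a three-atom link of carbon, oxygen and carbon.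

Beside the two new bonds, C8-C9 drops to a single bond, C7-C1 drops to a single bond, and C6-C3 drops to a single bond. C1-C8 rises to a double bond.

The product has a new six-membered carbocycle made of C9, C3, C6, C7, C1 and C8, with its one double bond at C1-C8. Fused to it is a new five-membered ring of C6, C7, the two methylene carbons and the oxygen. C9 now bears the pyridine ring and one hydrogen, C6 and C7 are ring-fusion carbons with one hydrogen each, and C3 is a ring methylene. C9, C6 and C7 are drawn as stereocentres.

In this class one molecule passes through the saddle point; level, geometries and harmonic frequencies: B3LYP-D3(BJ)/def2-SVP; an ideal gas, 298.15 K, 1 atm; barriers count from the reactant at its lowest located minimum. The Gibbs free energy of activation is the electronic barrier plus the changes in zero-point energy and thermal enthalpy, plus the entropy term, which is minus the temperature times the change in entropy. The barrier goes from 22.9 kcal/mol in electronic energy to 26.3 kcal/mol in free energy: by +3.4 kcal/mol. By itself the entropy term is +3.8 kcal/mol: on one molecule's way to the saddle point, translation and nearly all rotation stay as they were. 338 reactions counted for the class: a median correction of +4.1 kcal/mol, four in five between +2.8 kcal/mol and +5.1 kcal/mol; here it lies inside that range. What to try on a further reaction of the class: add 4.1 kcal/mol, allow a margin of 1.3 kcal/mol; at least four cases in five stayed inside that. Here: 27.0 kcal/mol by the sum, 26.3 kcal/mol by the calculation: 0.7 kcal/mol apart, inside the margin.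

How often such an estimate holds was counted on some computed cases of the class; for further cases it may hold less often.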